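In the diene `Br/[CH:6]=[CH:7]/[CH:2]=[CH2:5]` a bromine atom sits on the terminal carbon C6, while the other terminus, C5, is a plain methylene end. In the quinone `O=C1C=C(Cl)C(=O)[CH:1]=[CH:8]1` the reacting carbons C1 and C8 each carry one hydrogen and each stand next to a carbonyl group; the chlorine atom sits on the other ring double bond, which takes no part. The product is `O=C1C(Cl)=CC(=O)[C@H]2CC=C[C@H](Br)[C@@H]12`.

Which bonds must change? C5-C8 forms and C6-C1 forms. C2-C7 rises to a double bond. C5-C2 drops to a single bond, C7-C6 drops to a single bond, and C8-C1 drops to a single bond. At the saddle point the reacting atoms make a ring of six atoms, in the exo shape.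

How high would one put the climb from the structures alone? The forecaster reasoned that two carbonyl groups beside C1 and C8 should make the quinone a willing partner. It reasoned that the bromine on C6 should hold the diene back somewhat. For the reaction energy, the forecaster argued that trading two pi bonds for two sigma bonds should release energy, and that the new ring should cost nothing special.

A convention comes before any energy: what follows is electronic energy at ωB97M-V/def2-TZVP on geometries from B3LYP-D3(BJ)/def2-SVP in the gas phase wherever nothing else is named, with each barrier counted from the separated molecules. For this saddle point the calculation finds a barrier of 17.1 kcal/mol in electronic energy above the separated molecules at ωB97M-V/def2-TZVP//B3LYP-D3(BJ)/def2-SVP in the gas phase. The blind forecast of 18.0 kcal/mol for the barrier in electronic energy above the separated molecules at ωB97M-V/def2-TZVP//B3LYP-D3(BJ)/def2-SVP in the gas phase was 0.9 kcal/mol too high, which counts as a hit. On the energy of the whole step, the blind forecast of -30.0 kcal/mol for the reaction energy in electronic energy between the separate, relaxed molecules of the two sides at ωB97M-V/def2-TZVP//B3LYP-D3(BJ)/def2-SVP in the gas phase was 16.3 kcal/mol too high.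

What does the kind of energy do to this number? Adding vibrations at rest, going from electronic energy to electronic energy with zero-point energy at B3LYP-D3(BJ)/def2-SVP in the gas phase raises the barrier, counted from the separated molecules, by 1.6 kcal/mol. For the enthalpy, going from electronic energy to enthalpy at B3LYP-D3(BJ)/def2-SVP in the gas phase moves the barrier, counted from the separated molecules, by 0.9 kcal/mol, which counts as about the same. The harmonic free energy comes out as a barrier of 32.4 kcal/mol in free energy (harmonic, 1 atm) above the separated molecules at ωB97M-V/def2-TZVP//B3LYP-D3(BJ)/def2-SVP in the gas phase.

The standard state of a free energy fixes the concentration or pressure at which every species is counted, and for dissolved species the usual choice is one mole per litre. With that choice the same saddle point has a barrier of 30.5 kcal/mol in free energy (harmonic, 1 M) above the separated molecules at ωB97M-V/def2-TZVP//B3LYP-D3(BJ)/def2-SVP in the gas phase.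

What do other levels give on the same geometries? Side by side, keeping the structures of the saddle point and of the minima on both sides as B3LYP-D3(BJ)/def2-SVP gave them, the barrier in electronic energy above the separated molecules in the gas phase is 9.8 kcal/mol at B3LYP-D3(BJ)/def2-SVP, 13.4 kcal/mol at M06-2X/6-31G(d), 10.7 kcal/mol at PBE0-D3(BJ)/def2-TZVP, 14.9 kcal/mol at ωB97X-D/def2-SVP and 17.1 kcal/mol at ωB97M-V/def2-TZVP.

What remains is the treatment of the low modes, and here the computed value is a barrier of 33.3 kcal/mol in free energy (low modes after Grimme, 1 atm) above the separated molecules at ωB97M-V/def2-TZVP//B3LYP-D3(BJ)/def2-SVP in the gas phase.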